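On the left of the step stand two molecules. In `CC/[CH:1]=[N+:4](/C)[O-:8]`, C1 carries an ethyl group and one hydrogen and is doubly bonded to N4; N4 carries a methyl group and a formal positive charge, and O8, bonded to N4, carries a formal negative charge. In `COC(=O)[CH:6]=[CH2:3]`, C6 carries the methoxycarbonyl group and C3 is a methylene end, with a double bond between the two carbons. The whole step as drawn is `CC/[CH:1]=[N+:4](/C)[O-:8].COC(=O)[CH:6]=[CH2:3]>>CC[C@@H:1]1[N:4](C)[O:8][C@H:6](C(=O)OC)[CH2:3]1`. On the right, C1, N4, O8, C6 and C3 make up one ring, with the ethyl group on C1, the methyl group on N4 and the methoxycarbonyl group on C6. C1-C3 forms, O8-C6 forms, C1-N4 drops to a single bond and C3-C6 drops to a single bond. The step drawn here, read from left to right, is a 1,3-dipolar cycloaddition of a nitrone to an alkene.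

The geometries come from B3LYP-D3(BJ)/def2-SVP: the saddle point and the minima on both sides were optimised there. At the saddle point the reacting atoms form a ring of five atoms, in the exo arrangement, with the ester carbonyl group s-cis to the reacting C3-C6 double bond. Every other level in this account is a single point on those geometries. There are three such levels. M06-2X/6-311+G(d,p) and ωB97X-D/6-311+G(d,p) share a basis set, and ωB97X-D/6-311+G(d,p) and ωB97X-D/def2-TZVP share a functional. What does each of them do to the barrier of this one saddle point? How high is the barrier at each level, and what reaction energy goes with it?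

Unless something else is named, barriers are counted from the separated molecules and given in electronic energy, in the gas phase, at B3LYP-D3(BJ)/def2-SVP. In electronic energy in the gas phase, the change from B3LYP-D3(BJ)/def2-SVP to M06-2X/6-311+G(d,p)//B3LYP-D3(BJ)/def2-SVP raises the barrier, counted from the separated molecules, by 5.4 kcal/mol. Keeping the basis set and taking another functional, in electronic energy in the gas phase, the change from B3LYP-D3(BJ)/def2-SVP to ωB97X-D/6-311+G(d,p)//B3LYP-D3(BJ)/def2-SVP raises the barrier, counted from the separated molecules, by 6.1 kcal/mol. Keeping that functional and taking another basis set, in electronic energy in the gas phase, the change from B3LYP-D3(BJ)/def2-SVP to ωB97X-D/def2-TZVP//B3LYP-D3(BJ)/def2-SVP raises the barrier, counted from the separated molecules, by 7.9 kcal/mol.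

Now the barriers themselves, in the same order. The calculation gives a barrier of 3.2 kcal/mol at B3LYP-D3(BJ)/def2-SVP in the gas phase, in electronic energy, above the separated molecules as the starting figure. The first of the single points comes to a barrier of 8.6 kcal/mol at M06-2X/6-311+G(d,p)//B3LYP-D3(BJ)/def2-SVP in the gas phase, in electronic energy, above the separated molecules. The second comes to a barrier of 9.3 kcal/mol at ωB97X-D/6-311+G(d,p)//B3LYP-D3(BJ)/def2-SVP in the gas phase, in electronic energy, above the separated molecules. The third comes to a barrier of 11.1 kcal/mol at ωB97X-D/def2-TZVP//B3LYP-D3(BJ)/def2-SVP in the gas phase, in electronic energy, above the separated molecules.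

Now the other end of the step, with `CC[C@H]1C[C@@H](C(=O)OC)ON1C` as the product. For this end the calculation finds a reaction energy of -26.5 kcal/mol at B3LYP-D3(BJ)/def2-SVP in the gas phase, in electronic energy, between the separate, relaxed molecules of the two sides. The first of the single points has a reaction energy of -30.2 kcal/mol at M06-2X/6-311+G(d,p)//B3LYP-D3(BJ)/def2-SVP in the gas phase, in electronic energy, between the separate, relaxed molecules of the two sides. The second has a reaction energy of -27.8 kcal/mol at ωB97X-D/6-311+G(d,p)//B3LYP-D3(BJ)/def2-SVP in the gas phase, in electronic energy, between the separate, relaxed molecules of the two sides. The third has a reaction energy of -26.7 kcal/mol at ωB97X-D/def2-TZVP//B3LYP-D3(BJ)/def2-SVP in the gas phase, in electronic energy, between the separate, relaxed molecules of the two sides.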